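The reactant `C[C:8](C)([O:4]O)[C:2](=[O:1])O` carries four groups on the tertiary carbon C8: two methyl groups, the hydroperoxy group through its inner oxygen O4, and the carboxyl carbon C2. C2 in turn bears a hydroxyl group and the carbonyl oxygen O1. In the product `C[C:8]1(C)[O:1][C@:2]1(O)[O:4]O` the atoms C8, O1 and C2 make up a three-membered ring, and C2 now holds both the hydroxyl and the hydroperoxy group. Reading one structure against the other, C8-O4 breaks, C2-O4 forms, C8-O1 forms, and C2-O1 drops to a single bond. The hydroperoxy group thus moves from one carbon to its neighbour while the carbonyl oxygen moves the opposite way, and the reacting atoms C8, O4, C2 and O1 form a ring of four at the transition state.

From the structures alone, the forecaster reasoned that a small ring with two oxygen substituents on one ring carbon should lie well above the open acid in energy. It would therefore expect a transition state that comes late and looks like the product. The forecaster pictured O1 pushing its lone pair into C8 opposite the leaving O4, and it thought that the two methyl groups would support the positive character arising on C8. The forecaster argued that O4 would have to be released from C8 to reach C2, so it expected a single saddle point but a path in two stages. The opening stage was expected to be attack of O1 on C8 with loosening of C8-O4, and capture of C2 by O4 was expected beyond the saddle. C8-O1 should thus form earlier than C2-O4. The forecaster judged that closing the small ring, cleaving a carbon-oxygen bond and giving up the carbonyl group in one step should be very costly.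

Two conventions are needed to follow the path: what follows is electronic energy at B3LYP-D3(BJ)/def2-SVP in the gas phase wherever nothing else is named, with each barrier counted from the minimum at the reactant end of the path, and the bond orders are of Wiberg's kind, in the IAO basis. The place to start is the reactant end, where the question is how the three distances around O4 and O1 stand: at 2% of the stretch of the path in which the bonds change the electronic energy at B3LYP-D3(BJ)/def2-SVP in the gas phase is 16.5 kcal/mol above the minimum at the reactant end of the path, with C2-O4 at 2.12 Å (bond order 0.08), C8-O1 at 2.42 Å (0.05), C8-O4 at 1.55 Å (0.84). The next thing to look at is the top of the profile, and in particular what has become of the two bonds of O4 and of the contact between C8 and O1. There, at 56% of that stretch the energy is 67.9 kcal/mol, with C2-O4 at 1.51 Å (bond order 0.71), C8-O1 at 2.26 Å (0.26), C8-O4 at 2.30 Å (0.18). Where do the individual bonds pass their midpoints? For the breaking bond, C8-O4 is half changed at 36% of the stretch of the path in which the bonds change; for the bond that closes the ring, C8-O1 is half changed at 71% of that stretch. Along the path C8-O4 changes before C8-O1. Regarding the two forming bonds, the blind forecast that C8-O1 would change before C2-O4 along the path does not hold: along the path C8-O1 lags behind C2-O4. The forecast that the path would run in two stages does not hold: the path has a single stage. On the location of the saddle point, the forecast that the transition state would be late holds: judged by how far the bond changes have come, the transition state is late. What remains is the height of the climb. The path's own profile yields a 67.9 kcal/mol barrier in electronic energy above the minimum at the reactant end of the path at B3LYP-D3(BJ)/def2-SVP in the gas phase, and a single-point energy on the same geometries yields a 70.5 kcal/mol barrier in electronic energy above the minimum at the reactant end of the path at ωB97M-V/def2-TZVP//B3LYP-D3(BJ)/def2-SVP in the gas phase. As to the height, the blind forecast of 55.0 kcal/mol for the barrier in electronic energy above the minimum at the reactant end of the path at B3LYP-D3(BJ)/def2-SVP in the gas phase was 12.9 kcal/mol too low.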